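Look at these structures the way the forecaster did, with no numbers in hand: `C(=O)(c1cc2c(n1-c1cc(F)c(Cl)c(c1)F)[n:3]ccc2)NC1CCC1.C[CH2:9][Br:2]>>C1CC(C1)NC(c1n(c2[n+:3]([CH2:9]C)cccc2c1)-c1cc(F)c(Cl)c(c1)F)=O.[Br-:2]`. The drawing shows a halide displacement at carbon by the ring nitrogen of a pyridine-type ring.

What was the forecaster's first thought? It thought of a neutral pair becoming a charge-separated ion pair, with nothing nearby to ease the developing charges. It reasoned that the transition state should be late, with substantial charge separation present.

How willing should N3 be to attack? The forecaster thought the neighbouring ring nitrogen should give N3 some electron density. It also reasoned that the halogenated aryl ring and the carboxamide group should pull density from the bicycle, which would leave only moderate nucleophilicity.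

And what should cost the most? The forecaster judged that the twisted aryl ring beside N3 should partly shield the approach, and that this should be the main penalty. It expected the methyl group on C9 to raise the barrier somewhat. It reasoned that the large polarisable substrate might give the departing bromide some electrostatic help, which should offset this slightly.

Then you come to the two changing bonds. The forecaster reasoned that bromide should be largely ionised at the transition state, and that C9-Br2 would be stretched well beyond its normal length. It expected N3-C9 to be fairly advanced but long next to a finished bond. It guessed that the neighbouring aryl group would lengthen that distance slightly.

Now you can turn to the calculation. The origin of the energies and geometries is OrbMol v2, which is a neural network potential. For all that comes next, the zero is the complex of the two partners, with gas-phase electronic energy, save where noted.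

How high is the climb? The computation yields a barrier of 36.8 kcal/mol. The blind forecast of 29.0 kcal/mol for the barrier came out 7.8 kcal/mol too low. The path began from a single initial conformer.

Now for the geometry around C9. How do the three reacting atoms line up? The optimised structure has N3-C9-Br2 at 161° in the transition state. GFN2-xTB yielded both the charges and the Wiberg bond orders.

Take C9-Br2, which breaks. In the reactant you find C9-Br2 of length 1.96 Å at the reactant end of the path. Then comes a C9-Br2 bond order of 0.49 at the saddle point, with C9-Br2 of length 2.59 Å at the transition state. The guess of 2.55 Å for C9-Br2 came out 0.04 Å too short.

What about N3-C9, the new bond? In the product you find N3-C9 measuring 1.49 Å at the path's end. Then comes an N3-C9 bond order of 0.37 at the transition state, with N3-C9 of length 1.96 Å at the transition state. The forecast of 2.03 Å for N3-C9 was 0.07 Å too long. The potential imitates ωB97M-V in def2-TZVPD.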